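`COC(=O)[N-:1]/[N+:6](C)=[N:7]/C.COC(=O)[CH:5]=[CH2:2]>>COC(=O)[N:1]1[N:6](C)[N:7](C)[CH2:2][C@@H:5]1C(=O)OC`

`COC(=O)[N-:1]/[N+:6](C)=[N:7]/C.N#CC[CH:5]=[CH2:2]>>COC(=O)[N:1]1[N:6](C)[N:7](C)[CH2:2][C@H:5]1CC#N`

Each of the two reactions drawn here, read from left to right, is a 1,3-dipolar cycloaddition of an azimine to an alkene.

Both reactions start from one and the same azimine, a chain of three nitrogen atoms. N1 carries a formal negative charge and a methoxycarbonyl group. N6 carries a formal positive charge and a methyl group. N7, joined to N6 by a double bond, carries a second methyl group. The alkene also has a common part in both reactions: C2 is a methylene end, joined to C5 by a double bond, and C5 carries one hydrogen. The one group changed from one member to the other stands on C5, directly on an atom that gains a bond. In the methoxycarbonyl member this group is a methoxycarbonyl group, attached through its carbonyl carbon; in the cyanomethyl member it is a methylene carbon that bears a cyano group. In both reactions two bonds form, N7-C2 and N1-C5, and no bond is drawn as breaking. N7-N6 drops to a single bond, and C2-C5 drops to a single bond. Each product is a saturated five-membered ring made up of N1, N6, N7, C2 and C5. It has no formal charges, keeps the methoxycarbonyl group on N1 and the methyl groups on N6 and N7, and has a stereocentre at C5, which retains its group.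

The numbers compared are electronic energies in the gas phase; for either member a barrier is the height above the separated molecules; one set of geometries, from B3LYP-D3(BJ)/def2-SVP, serves both levels; at 1.0 kcal/mol or less a gap counts as too close to call. The barriers at M06-2X/def2-TZVP are 7.2 kcal/mol for the methoxycarbonyl member and 10.5 kcal/mol for the cyanomethyl member; the gap is 3.3 kcal/mol, and the lower barrier is the methoxycarbonyl member's. At ωB97M-V/def2-TZVP the calculation gives 6.7 kcal/mol for the methoxycarbonyl member and 10.0 kcal/mol for the cyanomethyl member: the two lie 3.3 kcal/mol apart, and the methoxycarbonyl member has the lower barrier. With the change of level the methoxycarbonyl member's barrier moves by -0.5 kcal/mol and the cyanomethyl member's by -0.5 kcal/mol; the gap, the cyanomethyl member's barrier less the methoxycarbonyl member's, stays at +3.3 kcal/mol: unchanged to the tenth. For the 210 pairs counted in this class, which 168 reactions make up, a single barrier moves by a median of 0.5 kcal/mol, the gap of a pair by a median of 0.2 kcal/mol, signs left aside; eight of ten gaps stay within 0.5 kcal/mol; where the gap is called at M06-2X/def2-TZVP, in 139 pairs, the order holds at ωB97M-V/def2-TZVP in 128, turns in none and is too close to call in 11; the class's count takes in this pair too. With a further pair of the class in view, the gap at ωB97M-V/def2-TZVP is estimated as the gap at M06-2X/def2-TZVP, plus or minus 0.5 kcal/mol in eight cases of ten; a barrier by itself moves by 0.5 kcal/mol in the median, at least twice as far as a gap (0.2 kcal/mol); how true either level is lies outside these numbers. With 0.0 kcal/mol, the move of this pair's gap lies within the allowance of 0.5 kcal/mol; the order of the two holds, with the methoxycarbonyl member the lower at M06-2X/def2-TZVP as at ωB97M-V/def2-TZVP.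

How often such an estimate holds was counted on some computed cases of the class; for further cases it may hold less often.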